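`CC[C:1]1=[CH:2][C@H:8]([B:5](C)C)[CH:3]=[CH:4]1`

Read off the structures as drawn, the reacting carbon C8 carries a dimethylboryl group, bound through B5, and one hydrogen, while its ring neighbours C2 and C3 each carry one hydrogen and a double bond. The reaction as drawn is `CC[C:1]1=[CH:2][C@H:8]([B:5](C)C)[CH:3]=[CH:4]1>>CC[C:1]1=[CH:4][C@@H:3]([B:5](C)C)[CH:8]=[CH:2]1`. The step drawn here, read from left to right, is a [1,5]-sigmatropic shift of a boryl group around a cyclopentadiene ring. The two sides of this step are mirror images of one molecule, which a drawing without stereo marks does not show: the step is degenerate. The reactant `CC[C:1]1=[CH:2][C@H:8]([B:5](C)C)[CH:3]=[CH:4]1` is a five-membered carbon ring in which C1-C2 and C3-C4 are the two double bonds and C8 is the one ring atom outside them. An ethyl group stands on C1, which is joined to C2 and C4 and bears no hydrogen. The boron-bearing C8 is joined directly to C3, the atom that takes up the boron. B5-C8 breaks and B5-C3 forms. C3-C4 drops to a single bond, and C1-C2 drops to a single bond. C8-C2 rises to a double bond, and C4-C1 rises to a double bond. The product `CC[C:1]1=[CH:4][C@@H:3]([B:5](C)C)[CH:8]=[CH:2]1` has C3 bearing the dimethylboryl group and one hydrogen. On geometries from B3LYP-D3(BJ)/def2-SVP throughout: electronic energies in the gas phase, with barriers from the reactant at its lowest located minimum. This step's barrier reads 5.3 kcal/mol at B3LYP-D3(BJ)/def2-SVP and 5.1 kcal/mol at ωB97M-V/def2-TZVP, a move by -0.2 kcal/mol. Its class, 92 steps computed alike, has a median of -0.7 kcal/mol for that change, with eight of ten from -2.2 kcal/mol to +0.2 kcal/mol: this step lies inside that span. The median move of the class, -0.7 kcal/mol, falls short of the allowance in size, so the allowance weighs more; on a next step computed alike the B3LYP-D3(BJ)/def2-SVP barrier and the class's median together estimate the barrier that ωB97M-V/def2-TZVP would give, allowance 1.5 kcal/mol: eight of ten or more of the counted steps lay inside. This step's own barriers, 5.3 kcal/mol at B3LYP-D3(BJ)/def2-SVP and 5.1 kcal/mol at ωB97M-V/def2-TZVP, differ by 0.2 kcal/mol; once the median is added the distance is 0.5 kcal/mol (the sum: 4.6 kcal/mol): within the allowance; on this step the median added makes the miss larger, not smaller. The 92 steps counted do not include this step.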